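Start from the groups on the drawing, `C/[CH:5]=[C:7](\C#N)[O:1][B:9](C)C.C[CH:6]=[O:3]>>C[C@@H:5]([C:7](C#N)=[O:1])[C@@H:6](C)[O:3][B:9](C)C`. In `C/[CH:5]=[C:7](\C#N)[O:1][B:9](C)C`, C5 carries a methyl group and a hydrogen and is double-bonded to C7. C7 carries a cyano group and O1, and O1 is bonded to B9, which bears two methyl groups. The methyl group on C5 and the cyano group on C7 are drawn on the same side of that double bond. In `C[CH:6]=[O:3]`, which is acetaldehyde, C6 carries a methyl group and a hydrogen and is double-bonded to O3. As drawn, from left to right, this step is an aldol addition of a boron enolate to an aldehyde over a ring of six in which boron passes from the enolate's oxygen to the aldehyde's.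

The product side is one molecule, `C[B:9](C)[O:3][C@H:6](C)[C@@H:5](C)[C:7](=[O:1])C#N`. The new bonds are C5-C6, which joins the two carbon chains, and B9-O3. The bond O1-B9 is gone. C7-O1 rises to a double bond, which gives a carbonyl group with the cyano group on its carbon. C5-C7 drops to a single bond, and O3-C6 drops to a single bond too. In the product, C5 bears a methyl group, a hydrogen, C6 and C7, while C6 bears a methyl group, a hydrogen, C5 and O3. Each of these two carbons has four different neighbours, and the drawing gives each a fixed configuration.

The two levels differ in how the energy is computed, not in the structures: the geometries are those of B3LYP-D3(BJ)/def2-SVP; all energies are electronic energies in the gas phase; each reaction energy is taken between the separate, relaxed molecules of the two sides. From M06-2X/def2-TZVP to ωB97M-V/def2-TZVP this step's reaction energy goes from -21.8 kcal/mol to -23.1 kcal/mol; that is a shift of -1.3 kcal/mol. Over 54 counted steps of this class, the median shift is -0.7 kcal/mol, with eight of ten between -1.0 kcal/mol and -0.2 kcal/mol; among those counted, this step lies under that span. As to a further step of the class, the reaction energy at ωB97M-V/def2-TZVP is estimated as the one at M06-2X/def2-TZVP less 0.7 kcal/mol; 0.5 kcal/mol is the margin, that span's farthest reach from its median; it is the shift's spread that the margin measures: how near either level comes to the true value is another matter. Worked on this step, -21.8 kcal/mol less 0.7 kcal/mol makes -22.5 kcal/mol; the calculation at ωB97M-V/def2-TZVP has -23.1 kcal/mol; the two values lie 0.6 kcal/mol apart, outside the margin.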